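Begin at the reactant end of the path, before any bond has started to change. The reaction as drawn runs `C[Si](C)(C)[C:4]1=[CH:6][CH2:7][O:8][C:3](=O)[CH2:2]1>>C[Si](C)(C)[C:4]([CH:6]=[CH2:7])=[CH2:2].O=[C:3]=[O:8]`. As drawn, from left to right, this step is a retro-hetero-Diels-Alder loss of carbon dioxide from a 3,6-dihydro-2-pyranone to a diene.

Now take the reactant, `C[Si](C)(C)[C:4]1=[CH:6][CH2:7][O:8][C:3](=O)[CH2:2]1`, and walk round it with me. What do you see? You see a six-membered ring of five carbons and one oxygen. Start at C2, a methylene carbon, bonded to C3 on one side and to C4 on the other. C3 is the carbonyl carbon: it carries a doubly bonded oxygen outside the ring and a singly bonded ring oxygen, O8. O8 is joined to C7, a second methylene carbon, and C7 is joined to C6. C6 bears one hydrogen and is double-bonded to C4, and C4 closes the ring back to C2.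

What sits on these atoms? C4 bears the trimethylsilyl group, attached through silicon, and has no hydrogen. Apart from the carbonyl oxygen on C3, that group is the one thing on the ring besides hydrogens. So C2 stands between the carbonyl carbon and the silyl-bearing carbon, and C7 stands between O8 and the alkene carbon C6.

Now look at the other side of the arrow, where you find two molecules: the diene `[CH2:7]=[CH:6][C:4](=[CH2:2])[Si](C)(C)C` and carbon dioxide, `O=[C:3]=[O:8]`. Which bonds have to change to get there? Two bonds break, C2-C3 and C7-O8, and no new bond joins atoms that were apart. Those two breaks cut the ring into two fragments: C3 with its two oxygens, and the four-carbon chain C2, C4, C6, C7.

In the small fragment, O8-C3 rises to a double bond, and C3 ends up with a double bond to each oxygen. In the chain, C2-C4 rises to a double bond, C6-C7 rises to a double bond, and C4-C6 drops to a single bond. Count them: six bonds change, and they are all the bonds of the ring as drawn. The silyl group stays on C4, now an inner carbon of the diene, with C2 and C7 as its methylene ends.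

How far have the two breaking bonds come at the saddle point, and where does that place this step among its like?

At B3LYP-D3(BJ)/def2-SVP in the gas phase: electronic energies, counted from the minimum at the reactant end of the path; a bond's progress is the share made of its change in Wiberg bond order between the path's two ends. This step's barrier is 39.2 kcal/mol and its reaction energy +0.4 kcal/mol. The saddle point has C2-C3 at 1.75 Å (bond order 0.63) and C7-O8 at 2.22 Å (bond order 0.27). At the saddle point the two breaking bonds have come 53% of their way on the mean; its class, 409 steps computed alike, has a median of 53%, with eight of ten from 50% to 56%: this step lies inside that span. Up to a reaction energy of -0.4 kcal/mol, their median, these steps make up the half with the lower reaction energies, with saddle points at a median of 53%; the other half at 54%: within a point of each other: in this class the two halves do not part; this step is of the half with the higher reaction energies. The 87 classes computed alike, cut in three by their median reaction energies: in the most downhill third (-107.9 kcal/mol to -31.5 kcal/mol) the classes' saddle points lie at a median of 27%, in the middle third at 39%, in the third at the uphill end (-9.5 kcal/mol to +39.7 kcal/mol) at 51%; this step's class, at -0.4 kcal/mol, is of the last third; for related steps textbooks know this direction, the more downhill the earlier the saddle point, as the Hammond postulate. In 0 of every 100 steps of this step's class the bond that stands in C2-C3's place is further along at the saddle point than the one in C7-O8's, in 100 the other way round; in 0 the two are level or no call can be made; in this step C7-O8 is the further along. In this step's class the bonds have come within 3 points of the class's median in eight of ten or more of the steps: so much to allow for on a next step of the class.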